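The bonds to be made and broken can be read off the labels of `CCO[CH2:5][C:3][O:4]C>>CCO/[CH:5]=[CH:3]/[O:4]C`: H5-C3 forms and H5-C5 breaks. On the left, C3 has two neighbours, the methoxy oxygen O4 and C5, and bears no hydrogen, while C5 carries H5, a second hydrogen and the ethoxy oxygen. On the right, the former H5 stands on C3, C5 keeps its other hydrogen and its ethoxy group, and C5-C3 rises to a double bond. No atom enters or leaves, and reactant and product are isomers. The step drawn here, read from left to right, is a 1,2-shift of hydrogen in a singlet carbene.

Two questions stand open. How high is the saddle point between these two structures? And how far does that number differ from one level of theory to another when the structures stay the same? The saddle point and the minima on both sides come from an optimisation at B3LYP-D3(BJ)/def2-SVP, and each further level named below is a single point on those structures. Unless something else is named, an energy here is an electronic energy at B3LYP-D3(BJ)/def2-SVP in the gas phase and a barrier is counted from the reactant at its lowest located minimum. For the passage of H5 from C5 to C3, the calculation gives a 17.3 kcal/mol barrier at B3LYP-D3(BJ)/def2-SVP in the gas phase, in electronic energy, above the reactant at its lowest located minimum. The step from reactant to product comes out with a -50.6 kcal/mol reaction energy at B3LYP-D3(BJ)/def2-SVP in the gas phase, in electronic energy, between the reactant and the product, each at its lowest located minimum.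

The three further levels share one functional and differ in basis set, so they can be taken one basis set after another. The first single point yields a 17.7 kcal/mol barrier at M06-2X/6-31G(d)//B3LYP-D3(BJ)/def2-SVP in the gas phase, in electronic energy, above the reactant at its lowest located minimum. For the step as a whole it returns a -50.1 kcal/mol reaction energy at M06-2X/6-31G(d)//B3LYP-D3(BJ)/def2-SVP in the gas phase, in electronic energy, between the reactant and the product, each at its lowest located minimum. Going from B3LYP-D3(BJ)/def2-SVP to M06-2X/6-31G(d)//B3LYP-D3(BJ)/def2-SVP, in electronic energy in the gas phase, moves the barrier, counted from the reactant at its lowest located minimum, by 0.4 kcal/mol: the two values count as about the same. The second single point delivers a 17.3 kcal/mol barrier at M06-2X/6-311+G(d,p)//B3LYP-D3(BJ)/def2-SVP in the gas phase, in electronic energy, above the reactant at its lowest located minimum. Its value for the step as a whole is a -49.1 kcal/mol reaction energy at M06-2X/6-311+G(d,p)//B3LYP-D3(BJ)/def2-SVP in the gas phase, in electronic energy, between the reactant and the product, each at its lowest located minimum. Going from B3LYP-D3(BJ)/def2-SVP to M06-2X/6-311+G(d,p)//B3LYP-D3(BJ)/def2-SVP, in electronic energy in the gas phase, moves the barrier, counted from the reactant at its lowest located minimum, by 0.0 kcal/mol: the two values count as about the same. The third single point yields a 16.4 kcal/mol barrier at M06-2X/def2-TZVP//B3LYP-D3(BJ)/def2-SVP in the gas phase, in electronic energy, above the reactant at its lowest located minimum. The same structures there carry a -50.2 kcal/mol reaction energy at M06-2X/def2-TZVP//B3LYP-D3(BJ)/def2-SVP in the gas phase, in electronic energy, between the reactant and the product, each at its lowest located minimum. Going from B3LYP-D3(BJ)/def2-SVP to M06-2X/def2-TZVP//B3LYP-D3(BJ)/def2-SVP, in electronic energy in the gas phase, moves the barrier, counted from the reactant at its lowest located minimum, by 0.9 kcal/mol: the two values count as about the same.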